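In `CC[CH:1]=[C:9]=O.CC(C)[CH:4]=[O:7]>>CC[C@H:1]1[C:9](=O)[O:7][C@@H:4]1C(C)C`, an ethyl group sits on C1 of the ketene and an isopropyl group on C4 of the aldehyde. The step drawn here, read from left to right, is a [2+2] cycloaddition of a ketene with a carbonyl compound to a beta-lactone. The ketene is ethylketene: C1 carries the ethyl group through its methylene carbon, along with one hydrogen, and a double bond joins it to C9. C9 is the central carbon of the cumulated unit; it bears neither hydrogen nor alkyl group, and a second double bond links it to the terminal oxygen, which takes up no new bond. The aldehyde is isobutyraldehyde: C4 is its carbonyl carbon, with one hydrogen and the branching carbon of the isopropyl group as substituents, and O7 is its carbonyl oxygen, which carries nothing else. Two bonds form, each between one atom of the ketene and one atom of the aldehyde. The new C1-C4 bond joins the carbon bearing the ethyl group to the carbon bearing the isopropyl group. The new C9-O7 bond joins the central ketene carbon to the aldehyde oxygen. No bond breaks: C1-C9 drops to a single bond, and C4-O7 drops to a single bond. The product `CC[C@H:1]1[C:9](=O)[O:7][C@@H:4]1C(C)C` has a new four-membered ring of three carbons and one oxygen. In it, C9 is the carbonyl carbon of a cyclic ester with O7 as the ester oxygen, and C1 and C4 each keep one hydrogen and their alkyl group and are drawn as stereocentres of defined configuration. The geometries come from B3LYP-D3(BJ)/def2-SVP; the barriers, electronic energies in the gas phase, count from the separated molecules. Between M06-2X/def2-TZVP and ωB97M-V/def2-TZVP this step's barrier moves by -1.2 kcal/mol: from 23.8 kcal/mol to 22.6 kcal/mol. In its class, 357 steps computed alike, the same change comes to -0.9 kcal/mol in the median and to between -1.3 kcal/mol and 0.0 kcal/mol in eight of ten: this step lies inside that span. In eight of ten or more of these steps the class's median, added to the barrier at M06-2X/def2-TZVP, gave the barrier at ωB97M-V/def2-TZVP to within 0.9 kcal/mol: on a next step of the class computed alike allow for that much. For this step too the sum came within the allowance: 22.9 kcal/mol, 0.3 kcal/mol from its barrier at ωB97M-V/def2-TZVP.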